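Groups on the reacting atoms, as drawn: `c1ccc([CH:3]=[N+:8]=[N-:5])cc1.COC(=O)C[C:4]#[CH:6]>>COC(=O)C[C:4]1=[CH:6][N:5]=[N:8][C@H:3]1c1ccccc1`. C3 carries the phenyl group and one hydrogen, and N8 links it to the end nitrogen N5. C4 carries a methylene that leads to the ester group. C6 is the alkyne end with its hydrogen. Two bonds form, C3-C4 and N5-C6, while C3-N8 drops to a single bond and C4-C6 drops from a triple to a double bond. The product holds a ring of five atoms.

As drawn, from left to right, this step is a 1,3-dipolar cycloaddition of a diazo compound to an alkyne.

The forecaster reasoned that the phenyl group on C3 would ease the addition. It reasoned that the methylene would insulate the ester group from the alkyne, so that the barrier should stay with those of simple alkynes. The forecaster expected a step that releases energy because two pi bonds would be traded for two sigma bonds. It reasoned that the new conjugated ring would add to that gain.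

Before any energy, the convention for these notes: unless the sentence names something else, read every energy as electronic energy at ωB97M-V/def2-TZVP on geometries from B3LYP-D3(BJ)/def2-SVP in the gas phase and every barrier as measured from the separated molecules. The calculation gives the saddle point a 13.5 kcal/mol barrier at ωB97M-V/def2-TZVP//B3LYP-D3(BJ)/def2-SVP in the gas phase, in electronic energy, above the separated molecules. The blind forecast of 16.0 kcal/mol for the barrier in electronic energy above the separated molecules at ωB97M-V/def2-TZVP//B3LYP-D3(BJ)/def2-SVP in the gas phase was 2.5 kcal/mol too high.

Now the same saddle point in other kinds of energy. Zero-point energy is the vibrational energy that a molecule keeps even at absolute zero. With that term in, the saddle point has a 14.9 kcal/mol barrier at ωB97M-V/def2-TZVP//B3LYP-D3(BJ)/def2-SVP in the gas phase, in electronic energy with zero-point energy, above the separated molecules. Enthalpy comes next, with a 14.3 kcal/mol barrier at ωB97M-V/def2-TZVP//B3LYP-D3(BJ)/def2-SVP in the gas phase, in enthalpy, above the separated molecules. Moving to free energy brings a 28.0 kcal/mol barrier at ωB97M-V/def2-TZVP//B3LYP-D3(BJ)/def2-SVP in the gas phase, in free energy (harmonic, 1 atm), above the separated molecules. The low modes get their own treatment in a 29.0 kcal/mol barrier at ωB97M-V/def2-TZVP//B3LYP-D3(BJ)/def2-SVP in the gas phase, in free energy (low modes after Grimme, 1 atm), above the separated molecules. The standard state is the next switch, and it gives a 26.1 kcal/mol barrier at ωB97M-V/def2-TZVP//B3LYP-D3(BJ)/def2-SVP in the gas phase, in free energy (harmonic, 1 M), above the separated molecules. Both changes at once lead to a 27.1 kcal/mol barrier at ωB97M-V/def2-TZVP//B3LYP-D3(BJ)/def2-SVP in the gas phase, in free energy (low modes after Grimme, 1 M), above the separated molecules.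

Then the level of theory, on unchanged geometries: keeping the structures of the saddle point and of the minima on both sides as B3LYP-D3(BJ)/def2-SVP gave them, the barrier in electronic energy above the separated molecules in the gas phase is 8.8 kcal/mol at B3LYP-D3(BJ)/def2-SVP, 16.3 kcal/mol at B3LYP/6-31G(d), 7.1 kcal/mol at B3LYP-D3(BJ)/6-31G(d), 11.4 kcal/mol at M06-2X/6-31G(d) and 13.5 kcal/mol at ωB97M-V/def2-TZVP. Taken one at a time against the geometry's own level, from B3LYP-D3(BJ)/def2-SVP to B3LYP/6-31G(d)//B3LYP-D3(BJ)/def2-SVP the barrier, counted from the separated molecules, rises by 7.5 kcal/mol; both barriers are in electronic energy in the gas phase. Next pair: from B3LYP-D3(BJ)/def2-SVP to B3LYP-D3(BJ)/6-31G(d)//B3LYP-D3(BJ)/def2-SVP the barrier, counted from the separated molecules, falls by 1.7 kcal/mol; both barriers are in electronic energy in the gas phase. And the third, from B3LYP-D3(BJ)/def2-SVP to M06-2X/6-31G(d)//B3LYP-D3(BJ)/def2-SVP the barrier, counted from the separated molecules, rises by 2.6 kcal/mol; both barriers are in electronic energy in the gas phase.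

Now where the step leads. The step has a -43.3 kcal/mol reaction energy at B3LYP-D3(BJ)/def2-SVP in the gas phase, in electronic energy, between the minima at the two ends of the path. The calculation finds a -48.1 kcal/mol reaction energy at ωB97M-V/def2-TZVP//B3LYP-D3(BJ)/def2-SVP in the gas phase, in electronic energy, between the minima at the two ends of the path. The ring closure also shows a -56.4 kcal/mol reaction energy at ωB97M-V/def2-TZVP//B3LYP-D3(BJ)/def2-SVP in the gas phase, in electronic energy, between the separate, relaxed molecules of the two sides. The blind forecast of -45.0 kcal/mol for the reaction energy in electronic energy between the separate, relaxed molecules of the two sides at ωB97M-V/def2-TZVP//B3LYP-D3(BJ)/def2-SVP in the gas phase was 11.4 kcal/mol too high.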